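Four bonds have work to do in this step, and the labels in `Cc1cccc([C:7]#[N+:3][S-:8])c1.CO[CH:1]=[CH2:4]>>CO[C@H:1]1[C:7](c2cccc(C)c2)=[N:3][S:8][CH2:4]1` name them all. C7-C1 forms and S8-C4 forms; C7-N3 drops to a double bond and C1-C4 drops to a single bond. As drawn, from left to right, this step is a 1,3-dipolar cycloaddition of a nitrile sulfide to an alkene.

Take the left-hand molecule atom by atom: `Cc1cccc([C:7]#[N+:3][S-:8])c1`. C7 is the carbon of the triple bond, and it carries the aromatic ring, a benzene ring with a methyl group meta to C7. N3 stands in the middle of the three reacting atoms of this molecule, bears the formal plus charge and has no substituent. S8 is the end of that unit, bears the formal minus charge and has no substituent either.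

The partner is methyl vinyl ether, `CO[CH:1]=[CH2:4]`. C1 is the alkene carbon with the methoxy group and one hydrogen on it. C4 is the methylene end, with two hydrogens. Neither methyl group is on a reacting atom: one stands on the oxygen attached to C1, the other on the aromatic ring attached to C7.

Now join the ends. C7 takes C1 as a new neighbour, and S8 takes C4. The product, `CO[C@@H]1CSN=C1c1cccc(C)c1`, carries a five-membered ring of three carbons, one nitrogen and one sulfur, and it has no formal charges left. Every atom of both partners ends up in this one molecule, with nothing split off.

Walk round the ring as drawn. C7 keeps the aromatic ring and holds a double bond to N3, and N3 stays joined to S8. C1 keeps the methoxy group and its hydrogen, lies between C7 and C4, and is drawn as a stereocentre of one configuration. C4 remains a methylene, now between C1 and S8. The new bond C7-C1 links the carbon bearing the aromatic ring to the carbon bearing the methoxy group, and these two substituents stand on neighbouring ring atoms. The new bond S8-C4 joins the sulfur to the methylene end, which carries no substituent beyond its two hydrogens.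

At B3LYP-D3(BJ)/def2-SVP in the gas phase: electronic energies, counted from the complex of the two partners; a bond's progress is the share made of its change in Wiberg bond order between the path's two ends. The barrier comes to 17.2 kcal/mol, the reaction energy to -30.5 kcal/mol. At the saddle point C7-C1 measures 2.19 Å (bond order 0.32) and S8-C4 measures 2.65 Å (bond order 0.30). There the two forming bonds have come 32% of their way on the mean; in its class, 410 steps computed alike, the median is 27% and eight of ten lie between 22% and 32%: this step lies at the upper edge of that span, within a point of its end. Halved at the median of their reaction energies, -33.6 kcal/mol, these steps show a median of 26% at the saddle points of the more downhill half and of 29% in the other half: in this class the bonds have come less far at the saddle points of the more downhill steps; this step is of the less downhill half. Three classes, computed alike and ordered by their median reaction energies, each with that median and, behind it, the median of how far the bonds have come at its saddle points: this step's own class, 410 steps: -33.6 kcal/mol, 27%; 195 steps of the kind a rearrangement of an isocyanide to a nitrile: -19.3 kcal/mol, 61%; 508 steps of the kind a [1,5]-sigmatropic hydrogen shift: -3.4 kcal/mol, 49%. In this step's class the bonds have come within 5 points of the class's median in eight of ten or more of the steps: so much to allow for on a next step of the class; less far the more downhill that next step is. B3LYP-D3(BJ)/def2-SVP puts this step's reaction energy too high: on the same geometries ωB97M-V/def2-TZVP gives -40.1 kcal/mol. At ωB97M-V/def2-TZVP the median reaction energy for this step's class would be about -44 kcal/mol in place of -33.6 kcal/mol.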